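Question: for the step `O[N:9]([NH:6][N:1]=[O:2])[CH3:3]>>O[N-:9]/[NH+:6]=[N:1]\[O:2][CH3:3]`, how high is the barrier, how long are the two changing bonds at the saddle point, and where along the path does the saddle point lie?

On seeing the structures, the forecaster thought of an internal methyl transfer. In the reactant `[CH3:3][N:9](O)[NH:6][N:1]=[O:2]` the methyl carbon C3 is bonded to N9, which also bears a hydroxyl group, and the chain runs on through N6 and N1 to the nitroso oxygen O2. C3-N9 breaks and C3-O2 forms, giving `[CH3:3][O:2]/[N:1]=[NH+:6]\[N-:9]O`. The forecaster pictured the methyl carbon lying between the departing nitrogen and the arriving oxygen inside a small ring. It reasoned that such a transfer would want donor, carbon and acceptor close to a straight line. It argued that the ring could not offer this line, so the carbon should be bonded poorly to both partners at once. The forecaster reasoned further that a methyl group would have no lone pair and no pi system to support it in transit. The barrier was therefore expected to be high. The forecaster judged that the substituents would give only some help. It thought that negative charge left on N9 could spread toward N6, and that O2 would become a better attacker along the way. The forecaster assumed that a product with separated charges would have no strong advantage without a surrounding medium, so the saddle point should be central. Both partial bonds were expected to be long, and the forecaster guessed that the breaking one would be the longer of the two, since it thought of bonds from carbon to nitrogen as longer than bonds from carbon to oxygen.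

Now the calculation. The reacting atoms C3, N9, N6, N1 and O2 form a ring of five atoms at the saddle point, and the path runs in one stage. The new bond comes up for inspection at once: the optimised structure has C3-O2 measuring 2.03 Å at the transition state. The forecast of 1.95 Å for C3-O2 came out 0.08 Å too short, which counts as a hit. The bond to nitrogen starts with C3-N9 measuring 1.45 Å at the reactant end of the path, and at the top of the path the geometry shows C3-N9 measuring 2.22 Å at the transition state. On this second distance, the forecast of 2.05 Å for C3-N9 came out 0.17 Å too short.

How far have the two bonds come? A word on conventions: the bond orders are of Wiberg's kind, in the IAO basis and the charges are IAO charges, at B3LYP-D3(BJ)/def2-SVP. The saddle point carries a C3-O2 bond order of 0.44 at the transition state and a C3-N9 bond order of 0.42. In terms of progress, the two forming and breaking bonds have made 52% of their change in bond order on average. The blind forecast that the transition state would be central holds: this is a central transition state.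

What remains is the height of the climb. For the energies, barriers are counted from the minimum at the reactant end of the path; unless something else is named they are given in electronic energy, in the gas phase, at ωB97M-V/def2-TZVP//B3LYP-D3(BJ)/def2-SVP. The methyl transfer faces a barrier in electronic energy above the minimum at the reactant end of the path at ωB97M-V/def2-TZVP//B3LYP-D3(BJ)/def2-SVP in the gas phase that comes to 64.8 kcal/mol. As to that height, the blind forecast of 42.0 kcal/mol for the barrier in electronic energy above the minimum at the reactant end of the path at ωB97M-V/def2-TZVP//B3LYP-D3(BJ)/def2-SVP in the gas phase came out 22.8 kcal/mol too low.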